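`CC(C)CS[C:6]([O:5][CH2:2][CH:7]=[CH2:3])=[S:9]`

The bond S9-C3 has to form and the bond O5-C2 has to break in the reaction `CC(C)CS[C:6]([O:5][CH2:2][CH:7]=[CH2:3])=[S:9]>>CC(C)CS[C:6](=[O:5])[S:9][CH2:3][CH:7]=[CH2:2]`. The step drawn here, read from left to right, is a [3,3] rearrangement of an O-allylic thiono compound to the S-allylic thiolo compound, drawn as one step. On the left stands `[CH2:3]=[CH:7][CH2:2][O:5][C:6](=[S:9])SCC(C)C`, a dithiocarbonate whose central carbon C6 carries three heteroatoms: O5 through a single bond, S9 through a double bond, and an unlabelled sulfur that holds an isobutyl group. The allyl group on O5 is unsubstituted, running from the methylene carbon C2 through the methine carbon C7, which bears one hydrogen, to the terminal methylene carbon C3, with the carbon-carbon double bond between C7 and C3. On the right stands `[CH2:2]=[CH:7][CH2:3][S:9][C:6](=[O:5])SCC(C)C`, an isomer of the reactant and again a dithiocarbonate. Its central carbon C6 is now a carbonyl carbon with O5 as the carbonyl oxygen, and S9 links C6 to the allyl group. That allyl group is attached through C3, and C2 is its terminal methylene carbon. C6-O5 rises to a double bond and S9-C6 drops to a single bond. In the allyl group, C2-C7 rises to a double bond and C7-C3 drops to a single bond. Both levels are run on one set of geometries, from B3LYP-D3(BJ)/def2-SVP; a reaction energy is the difference between the reactant and the product, each at its lowest located minimum; the energies are electronic, in the gas phase. At M06-2X/def2-TZVP this step's reaction energy is -13.3 kcal/mol; at ωB97M-V/def2-TZVP it is -14.6 kcal/mol; the shift is -1.3 kcal/mol. In this class, with 344 steps counted, shifts run from -1.8 kcal/mol to -1.1 kcal/mol in eight cases of ten, with a median of -1.4 kcal/mol; this step is among those counted and lies inside that span. With a further step of this class in hand, the reaction energy at ωB97M-V/def2-TZVP is estimated as the one at M06-2X/def2-TZVP less 1.4 kcal/mol, give or take 0.4 kcal/mol (how far that span reaches from its median); it is the shift's spread that the margin measures: how near either level comes to the true value is another matter. For this step the rule yields -13.3 kcal/mol less 1.4 kcal/mol, that is -14.7 kcal/mol, against -14.6 kcal/mol at ωB97M-V/def2-TZVP; the difference, 0.1 kcal/mol, is inside the margin.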